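`CN(C)C(=O)[C@@:6]1(C)[CH2:8][C:5](=O)[N:9]1C`

Two bonds have to break, C8-C5 and C6-N9, in the step `CN(C)C(=O)[C@@:6]1(C)[CH2:8][C:5](=O)[N:9]1C>>CN(C)C(=O)[C:6](C)=[CH2:8].C[N:9]=[C:5]=O`. The reactant is drawn with a ring of four members. As drawn, from left to right, this step is a [2+2] cycloreversion of a beta-lactam to an alkene and an isocyanate. The drawn structures call for no bond between atoms that start apart. The two remaining ring bonds change instead: C8-C6 rises to a double bond, and N9-C5 rises to a double bond. The surroundings of the reacting atoms are plain to read. C6 carries a methyl group and the dimethylamide group, C8 is a methylene carbon, C5 bears the carbonyl oxygen, and N9 bears a methyl group. C6 and C5 thus lie on opposite corners of the ring, and each breaking bond joins one of the two fragments to the other.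

Several questions are open from the drawing alone. Do C8-C5 and C6-N9 open at the same time, or does one of them run ahead? Is there an intermediate between the two cleavages? Along the path the bonds change in one stage, and along the path C8-C5 lags behind C6-N9.

How far apart are the atoms at the saddle point? The optimised structures start from C8-C5 measuring 1.54 Å at the reactant end of the path and C6-N9 measuring 1.47 Å. The saddle point has lengths of 1.64 Å for C8-C5 and 2.47 Å for C6-N9 at the transition state, and it carries a single imaginary frequency of 172i cm-1. In that motion, C6-N9 makes up 69% of the stretching of the two breaking bonds in the imaginary mode.

How far has each bond come in its electronic structure? Here the charges are IAO charges and the bond orders are of Wiberg's kind, in the IAO basis, at B3LYP-D3(BJ)/def2-SVP. C8-C5 has made 22% of its change in bond order at the transition state, while C6-N9 has made 79% of its change in bond order. The bond order of C8-C5 at the transition state, 0.73, is larger than that of C6-N9, 0.20. Where does this point lie between the two ends of the path? The two breaking bonds have made 51% of their change in bond order on average at the transition state, and the saddle point is central.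

Which atom of the opening bond collects electrons? The calculation places N9 with a charge of -0.20 e at the reactant end of the path and N9 with a charge of -0.44 e at the transition state. Its former partner appears as C6 with a charge of 0.10 e at the reactant end of the path and C6 with a charge of 0.18 e at the transition state.

How high is the pass, and where does the step end? The setting, unless another is named: electronic energy, ωB97M-V/def2-TZVP//B3LYP-D3(BJ)/def2-SVP, the gas phase, with a barrier measured from the minimum at the reactant end of the path. The climb comes out as a barrier of 53.8 kcal/mol above the minimum at the reactant end of the path, in electronic energy at ωB97M-V/def2-TZVP//B3LYP-D3(BJ)/def2-SVP in the gas phase. The step ends with a 13.4 kcal/mol reaction energy between the minima at the two ends of the path, in electronic energy at ωB97M-V/def2-TZVP//B3LYP-D3(BJ)/def2-SVP in the gas phase.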